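`C=[C:4]1CC(=O)[C:8]1(O)/[CH:9]=[N:1]/O`

C4 carries an exocyclic methylene end and is bonded to C8. C8 carries a hydroxyl group, the ketone carbon of the ring and the oxime carbon C9, and C9 is double-bonded to N1, which bears a hydroxyl group of its own. The step as drawn is `C=[C:4]1CC(=O)[C:8]1(O)/[CH:9]=[N:1]/O>>C=[C:4]1CC(=O)[C:8](O)=[CH:9][N:1]1O`. The reactant holds a four-membered carbon ring, and the product holds a six-membered ring that contains nitrogen. Reading across the arrow, N1-C4 forms and C8-C4 breaks. C8-C9 rises to a double bond and N1-C9 drops to a single bond.

The forecaster reasoned that a shift of C4 from carbon to nitrogen could not go cleanly in a synchronous way, and it expected a single transition state on a path in two stages. The forecaster argued that the methylene on C4 would spread any electron deficiency or radical character as C8-C4 stretched, which is mistaken: C4 is vinylic, so that bond is orthogonal to the methylene's π system and not conjugated with it. In the forecaster's view the hydroxyl group, the ring ketone and the oxime around C8 would stabilize the fragment left behind. The forecaster pictured N1 as part of a rigid oxime that would have to swing around to reach C4, and it concluded that C8-C4 would change before N1-C4. It expected the energy cost to come mainly from the bond breaking, and it concluded that the transition state would be central. The forecaster judged that such a shift would be costly even with the help of the heteroatom, and it expected a high barrier.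

Energies are given in electronic energy at B3LYP-D3(BJ)/def2-SVP in the gas phase, unless something else is named, and a barrier is counted from the minimum at the reactant end of the path. Bond orders are Wiberg bond orders in the IAO basis and charges are IAO charges.

Look at C4 and its two partners, N1 and C8. At 2% of the stretch of the path in which the bonds change the electronic energy at B3LYP-D3(BJ)/def2-SVP in the gas phase is 22.0 kcal/mol above the minimum at the reactant end of the path, with N1-C4 at 2.51 Å (bond order 0.02), C8-C4 at 1.71 Å (0.84).

Where does the transition state lie? The transition state lies at 44% of the stretch of the path in which the bonds change, and at the transition state, C8-C4 is further along than N1-C4. The blind forecast that the transition state would be central holds: judged by how far the bond changes have come, the transition state is central.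

How high is that saddle point? The climb comes to a barrier of 50.0 kcal/mol in electronic energy above the minimum at the reactant end of the path at B3LYP-D3(BJ)/def2-SVP in the gas phase. Beside it stands a barrier of 58.7 kcal/mol in electronic energy above the minimum at the reactant end of the path at ωB97M-V/def2-TZVP//B3LYP-D3(BJ)/def2-SVP in the gas phase. The blind forecast of 34.0 kcal/mol for the barrier in electronic energy above the minimum at the reactant end of the path at B3LYP-D3(BJ)/def2-SVP in the gas phase lies 16.0 kcal/mol under the calculated value.

Do C8-C4 and N1-C4 change together or one after the other? The blind forecast that C8-C4 would change before N1-C4 along the path holds: along the path N1-C4 lags behind C8-C4. C8-C4 is half changed at 37% of the stretch of the path in which the bonds change, and N1-C4 is half changed at 57% of that stretch.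

As for the shape of the path, the blind forecast that the path would run in two stages does not hold: along the path the bonds change in one stage.

Then look again at N1-C4 and C8-C4. At 50% of the stretch of the path in which the bonds change the electronic energy at B3LYP-D3(BJ)/def2-SVP in the gas phase is 48.7 kcal/mol above the minimum at the reactant end of the path, with N1-C4 at 2.16 Å (bond order 0.39), C8-C4 at 2.41 Å (0.26). The point at 50% of that stretch is not the path's end: its energy stands 72.6 kcal/mol above the minimum at the product end of the path. The calculation gives a reaction energy of -23.9 kcal/mol in electronic energy between the minima at the two ends of the path at B3LYP-D3(BJ)/def2-SVP in the gas phase.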